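`C[C:2]#[C:6]C.C[Si](C)(C)C[S:4][OH:1]>>C[Si](C)(C)C[S@:4](/[C:6](C)=[CH:2]/C)=[O:1]`

`C[C:2]#[C:6]C.COc1ccc([S:4][OH:1])cc1>>COc1ccc([S@@:4](/[C:6](C)=[CH:2]/C)=[O:1])cc1`

The pair shown is made of two reactions of a single class: each time, from left to right as drawn, a syn addition of a sulfenic acid to an alkyne over five centres, giving the vinyl sulfoxide.

Same in both the (trimethylsilyl)methyl member and the 4-methoxyphenyl member: the alkyne `C[C:2]#[C:6]C`, with a methyl group on each of C2 and C6, and a sulfenic acid, where S4 carries the hydroxyl group O1-H1. Left-hand side, each time: those two separate molecules. Right-hand side, each time: one molecule, the vinyl sulfoxide, with S4 bonded to C6 and to O1, and the former H1 on C2. New on the right: C6-S4 and C2-H1. Gone on the right: O1-H1. C2-C6 is drawn triple on the left and double on the right; the sulfur-oxygen bond is drawn single on the left and double on the right.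

The one changed group is the group on S4, bonded straight to that atom on both sides, and S4 is an atom whose bonds change. In the (trimethylsilyl)methyl member, its methylene carbon is bonded to S4, and the silicon, with three methyl groups, is bonded to that methylene carbon. In the 4-methoxyphenyl member, a carbon of the six-membered ring is bonded to S4, and the methoxy group stands para to it. On the right-hand side, the group therefore shares S4 with C6 and O1.

Reactants and products keep the structures optimised at B3LYP-D3(BJ)/def2-SVP, at whichever level their energy is computed; the reaction energies compared are electronic ones, for the gas phase; right-hand side less left-hand side, taken between the separate, relaxed molecules of the two sides: that is either member's reaction energy; two reaction energies within 1.0 kcal/mol of each other are too close to call; otherwise the more negative one is named as the lower.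

The (trimethylsilyl)methyl member's reaction energy at B3LYP-D3(BJ)/def2-SVP amounts to -24.9 kcal/mol, the 4-methoxyphenyl member's to -22.7 kcal/mol; the two differ by 2.2 kcal/mol, with the (trimethylsilyl)methyl member the lower.

At ωB97M-V/def2-TZVP the reaction energy of the (trimethylsilyl)methyl member is -28.9 kcal/mol and that of the 4-methoxyphenyl member -27.6 kcal/mol: a difference of 1.3 kcal/mol, and the (trimethylsilyl)methyl member lies lower.

Subtracting the (trimethylsilyl)methyl member's reaction energy from the 4-methoxyphenyl member's gives the energy of a formal exchange: the 4-methoxyphenyl member's reaction forwards, the (trimethylsilyl)methyl member's backwards.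

From B3LYP-D3(BJ)/def2-SVP to ωB97M-V/def2-TZVP, -4.0 kcal/mol is the shift of the (trimethylsilyl)methyl member's reaction energy and -4.9 kcal/mol that of the 4-methoxyphenyl member's; that takes the difference from +2.2 kcal/mol to +1.3 kcal/mol: a change of 0.9 kcal/mol.

For this class the count runs over 279 pairs, which draw on 200 reactions: signs aside, the median is 4.4 kcal/mol for a reaction energy's shift and 0.6 kcal/mol for a difference's change, and 1.4 kcal/mol bounds the change in eight pairs out of ten; ranking is possible at B3LYP-D3(BJ)/def2-SVP for 191 pairs: at ωB97M-V/def2-TZVP the ranking comes out the same in 159, opposite in none, too close to call in 32; the pairs counted for the class include this pair.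

Given a further pair from this class, no correction is applied: the difference at B3LYP-D3(BJ)/def2-SVP is taken over at ωB97M-V/def2-TZVP, and eight times out of ten that misses by 1.4 kcal/mol or less; in 159 of the 191 ranked pairs the lower member stays the same; one reaction energy alone shifts by 4.4 kcal/mol in the median, at least double the 0.6 kcal/mol of a difference; the 1.4 kcal/mol reflects how the differences scatter, not how accurate either level is.

This pair: a change of 0.9 kcal/mol in the difference, within the 1.4 kcal/mol that covers eight pairs in ten; at B3LYP-D3(BJ)/def2-SVP as at ωB97M-V/def2-TZVP, the lower reaction energy belongs to the (trimethylsilyl)methyl member.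

How often such an estimate holds was counted on some computed cases of the class; for further cases it may hold less often.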